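`CC[C:3](C)=[C:9]=O.CCC(C)=[C:1]=[O:2]`

The bonds at stake, C3-C1, C9-O2, C3-C9 and C1-O2, join the labelled atoms of `CC[C:3](C)=[C:9]=O.CCC(C)=[C:1]=[O:2]>>CC/C(C)=[C:1]1\[C@@:3](C)(CC)[C:9](=O)[O:2]1`. As drawn, from left to right, this step is a [2+2] cycloaddition of two ketenes to a 4-alkylidene beta-lactone (the diketene type). The two reactants are one and the same compound, `CCC(C)=C=O`, a ketene, and the labels tell its two molecules apart. In one molecule, `CC[C:3](C)=[C:9]=O`, C3 is the terminal carbon of the ketene unit and C9 its central carbon, doubly bonded to C3 on one side and to an unlabelled oxygen on the other. In the other molecule, `CCC(C)=[C:1]=[O:2]`, C1 is the central carbon and O2 the oxygen doubly bonded to it, while the terminal carbon on the far side of C1 carries no label.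

Two bonds have to be made. C3-C1 forms between the terminal carbon of one ketene and the central carbon of the other. C9-O2 forms between the central carbon of the ketene that supplies C3 and the oxygen of the ketene that supplies C1. C3-C9 drops to a single bond. C1-O2 drops to a single bond as well. No pair of atoms bonded in the reactants comes apart, so the two ketenes end up joined in one molecule, `CC/C(C)=[C:1]1\[C@@:3](C)(CC)[C:9](=O)[O:2]1`.

In that product C1, C3, C9 and O2 make up a four-membered ring. C3 bears a methyl group and an ethyl group, the same two groups it carries in the reactant, and its other two bonds run to C1 and C9; it is drawn as a stereocentre with a defined configuration. C9 keeps its unlabelled oxygen as a carbonyl oxygen outside the ring and is bonded to O2 in the ring, which gives the ester linkage of the lactone. O2 carries no group beyond C1 and C9. C1 has no alkyl group of its own: it stands next to the unlabelled carbon, which bears a methyl group and an ethyl group and is joined to C1 by a double bond outside the ring, drawn with a defined geometry. None of the four labelled atoms carries a hydrogen.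

Energies are electronic, at B3LYP-D3(BJ)/def2-SVP in the gas phase, counted from the complex of the two partners; how far a bond has come means the share made of its change in Wiberg bond order between the path's two ends. This step's barrier is 27.1 kcal/mol and its reaction energy -29.5 kcal/mol. The saddle point has C3-C1 at 1.87 Å (bond order 0.52) and C9-O2 at 2.35 Å (bond order 0.12). There the two forming bonds have come 33% of their way on the mean; in its class, 251 steps computed alike, the median is 33% and eight of ten lie between 26% and 44%: this step lies inside that span. Up to a reaction energy of -30.8 kcal/mol, their median, these steps make up the more downhill half, with saddle points at a median of 28%; the other half at 39%: in this class the bonds have come less far at the saddle points of the more downhill steps; this step is of the less downhill half. Three classes, computed alike and ordered by their median reaction energies, each with that median and, behind it, the median of how far the bonds have come at its saddle points: 123 steps of the kind a 1,3-dipolar cycloaddition of an azomethine ylide to an alkyne: -67.2 kcal/mol, 21%; this step's own class, 251 steps: -30.8 kcal/mol, 33%; 46 steps of the kind a 1,3-shift of a silyl group from nitrogen to oxygen: +9.2 kcal/mol, 51%. In 97 of every 100 steps of this step's class the bond that stands in C3-C1's place is further along at the saddle point than the one in C9-O2's, in 0 the other way round; in 3 the two are level or no call can be made; in this step C3-C1 is the further along. On a next step of this step's class allow for 11 points to either side of the class's median: eight of ten or more of its steps lie within that; less far the more downhill that next step is.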